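`c12c(ncc(c2)-c2cnn(C)c2)c(NC(=O)Nc2ccccc2)cc[n:8]1.[CH3:9][Br:7]`

The bonds to look at are N8-C9, which has to be made, and C9-Br7, which has to be broken, in the reaction as drawn: `c12c(ncc(c2)-c2cnn(C)c2)c(NC(=O)Nc2ccccc2)cc[n:8]1.[CH3:9][Br:7]>>n1(cc(-c2cc3[n+:8]([CH3:9])ccc(c3nc2)NC(=O)Nc2ccccc2)cn1)C.[Br-:7]`. The drawing shows an SN2 attack on an alkyl halide by a pyridine-type ring nitrogen.

Take the drawing piece by piece. The substrate has two fused six-membered rings, each holding one nitrogen, and a methylpyrazole sits on one of them. The other ring carries the phenyl urea chain. N8 is the nitrogen of that second ring. It is bonded to one ring carbon that bears a hydrogen and to one ring-fusion carbon, and it carries no hydrogen or other group in the substrate. The urea chain stands on the ring carbon opposite N8. On the other side, C9 is a methyl carbon, with three hydrogens and Br7 as its only neighbours. In the product, N8 bears C9 and a formal plus charge, and Br7 stands alone as bromide with a formal minus charge. A neutral pair of reactants gives a pair of ions.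

That leaves plain questions. How long are the two bonds at the saddle point? How much bonding does each one have there? Which partner gives up charge? And how large is the barrier?

For scale, the bromomethane has C9-Br7 at 1.95 Å at the path's reactant end, and the product has an N8-C9 separation of 1.47 Å at the product end of the path. The optimised transition state has N8-C9 of length 1.94 Å and C9-Br7 at 2.47 Å at the saddle point. Here, GFN2-xTB supplied both the charges and the Wiberg bond orders. On that count, the transition state shows a bond order of 0.39 for N8-C9 at the saddle point and a bond order of 0.54 for C9-Br7. As for the electrons, the substrate has given up charge at the saddle point, and the bromomethane has taken up charge at the transition state.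

The last question is the height of the step. The measure is gas-phase electronic energy, from the complex of the two partners, except where stated. A neural network potential named OrbMol v2 produced structures and energies. The calculation gives this step a barrier of 30.5 kcal/mol. The path was traced from a single initial conformer. The potential aims to copy ωB97M-V/def2-TZVPD.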